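`C[O:5][C:9](N)(O)[CH:1]=[C:2]=[NH:8]`

Student: How far does the barrier of this methoxy shift move when I change the level of theory?

Tutor: Begin with the bonds. C2-O5 forms and C9-O5 breaks, and these two changes carry the whole step. In the reactant `C[O:5][C:9](N)(O)[CH:1]=[C:2]=[NH:8]` the methoxy oxygen O5 is bonded to C9, a carbon that also bears an amino group and a hydroxyl group. C9 is joined to C1, C1 is doubly bonded to C2, and C2 is doubly bonded to N8. In the product `[H]/[N:8]=[C:2]([O:5]C)\[CH:1]=[C:9](\N)O` the methoxy group stands on C2. C2-C1 drops to a single bond, C9-C1 rises to a double bond, and N8 keeps its hydrogen and its drawn double bond to C2. O5 therefore travels from one end of the three-carbon chain to the other, and at the saddle point the reacting atoms O5, C9, C1 and C2 form a ring of four atoms.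

The saddle point and the minima on both sides of it were optimised at B3LYP-D3(BJ)/def2-SVP in the gas phase. Every other level is a single point on those same structures. That leaves three questions. How high is the climb at the level that found the structures? What do the other two levels give for it? And how does each of them shift the number against the first?

One convention is needed before any energy appears: barriers are counted from the minimum at the reactant end of the path; unless something else is named they are given in electronic energy, in the gas phase, at B3LYP-D3(BJ)/def2-SVP.

For the methoxy shift the calculation gives a barrier of 34.2 kcal/mol in electronic energy above the minimum at the reactant end of the path at B3LYP-D3(BJ)/def2-SVP in the gas phase. With the same functional and basis set but without the dispersion term, it gives a barrier of 34.5 kcal/mol in electronic energy above the minimum at the reactant end of the path at B3LYP/def2-SVP//B3LYP-D3(BJ)/def2-SVP in the gas phase. With the other functional and its own basis set, it gives a barrier of 36.9 kcal/mol in electronic energy above the minimum at the reactant end of the path at ωB97M-V/def2-TZVP//B3LYP-D3(BJ)/def2-SVP in the gas phase.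

The reaction energies come next, in the same order of levels. The geometry's own level yields a reaction energy of -20.7 kcal/mol in electronic energy between the minima at the two ends of the path at B3LYP-D3(BJ)/def2-SVP in the gas phase. The second level yields a reaction energy of -21.5 kcal/mol in electronic energy between the minima at the two ends of the path at B3LYP/def2-SVP//B3LYP-D3(BJ)/def2-SVP in the gas phase. The third yields a reaction energy of -18.1 kcal/mol in electronic energy between the minima at the two ends of the path at ωB97M-V/def2-TZVP//B3LYP-D3(BJ)/def2-SVP in the gas phase.

Now to your question proper, the shifts of the barrier. For the second level, going from B3LYP-D3(BJ)/def2-SVP to B3LYP/def2-SVP//B3LYP-D3(BJ)/def2-SVP, in electronic energy in the gas phase, moves the barrier, counted from the minimum at the reactant end of the path, by 0.3 kcal/mol, which counts as about the same. For the third level, going from B3LYP-D3(BJ)/def2-SVP to ωB97M-V/def2-TZVP//B3LYP-D3(BJ)/def2-SVP, in electronic energy in the gas phase, raises the barrier, counted from the minimum at the reactant end of the path, by 2.7 kcal/mol.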